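On seeing `N[c:7]1o[cH:1][c:9](O)[c:8]1N` turn into `N[C:8]1=[C:9](O)[C@@H:1]2O[C@:7]12N`, the forecaster thought of a flat five-membered ring that would have to give up its cyclic pi stabilisation. The drawn structures say this much: C7 and C1 are the two carbons next to the ring oxygen, and C7-C1 forms. With the oxygen these two carbons make a three-membered ring in the product, fused to a four-membered ring of C7, C1, C9 and C8. The forecaster reasoned that such a closure should be disfavoured by orbital symmetry and should also pay for two small fused rings. The barrier was therefore expected to be very large. The forecaster argued that the two amino groups and the hydroxy group would soften the cost of localising the pi system, and it reasoned that the amino group on C7 would ease the change of that carbon to a tetrahedral centre. The forecaster concluded that these aids would take away only part of the penalty. On the look of the saddle point, the forecaster assumed a product high in energy, so that the transition state should resemble that product. The C7-C1 distance was accordingly expected to lie past the midpoint between the open ring's separation and a single bond.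

What has to be known first? Whether there is one clean saddle point between the two minima, and what it looks like. The optimised structure shows a single imaginary frequency of 523i cm-1, and along the path the bonds change in one stage.

How close have the two carbons come? The saddle point has a C7-C1 distance of 1.82 Å at the transition state, to be set beside a C7-C1 distance of 1.47 Å at the product end of the path. On this distance, the blind forecast of 1.95 Å for C7-C1 at the transition state was 0.13 Å too long, which counts as a hit.

A distance alone does not tell how much bond there is. For that a convention is needed: the charges are IAO charges and the bond orders are of Wiberg's kind, in the IAO basis, at B3LYP-D3(BJ)/def2-SVP. The new contact carries a bond order of 0.50 for C7-C1 at the transition state. Around the four-membered ring in the making, the analysis finds a bond order of 0.95 for C7-C8, a bond order of 1.63 for C9-C8 and a bond order of 1.00 for C9-C1. Does charge move between the two carbons that join? C7 carries 0.28 e on C7 at the reactant end of the path and 0.40 e on C7 at the transition state. Its partner has -0.12 e on C1 at the reactant end of the path and -0.26 e on C1 at the transition state.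

Where on the way from reactant to product does the saddle point stand? Counted on the new bond, C7-C1 stands at 49% of its change in bond order. The blind forecast that the transition state would be late does not hold: this is a central transition state.

What remains is the height of the climb and the depth of the other side. For the energies, the level is ωB97M-V/def2-TZVP//B3LYP-D3(BJ)/def2-SVP in the gas phase and the energies are given in electronic energy, unless something else is named; a barrier is counted from the minimum at the reactant end of the path. The two minima are separated by a reaction energy in electronic energy between the minima at the two ends of the path at ωB97M-V/def2-TZVP//B3LYP-D3(BJ)/def2-SVP in the gas phase that comes to 56.6 kcal/mol. The closure itself faces a 76.1 kcal/mol barrier in electronic energy above the minimum at the reactant end of the path at ωB97M-V/def2-TZVP//B3LYP-D3(BJ)/def2-SVP in the gas phase. Against that number, the blind forecast of 52.0 kcal/mol for the barrier in electronic energy above the minimum at the reactant end of the path at ωB97M-V/def2-TZVP//B3LYP-D3(BJ)/def2-SVP in the gas phase was 24.1 kcal/mol too low.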